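On the board we have `CS/[CH:2]=[CH:3]/[CH:6]=[CH2:7].C1CC([CH:5]=[O:1])C1>>CS[C@H:2]1[CH:3]=[CH:6][CH2:7][O:1][C@@H:5]1C1CCC1`. The methylthio group stands on C2, at one end of the chain of C2, C3, C6 and C7, and the other end of that chain, C7, is a methylene end. In the second molecule the cyclobutyl group is attached to C5, the carbonyl carbon, and the carbonyl oxygen is O1. The new bonds are C2-C5 and C7-O1, so two bonds form and a six-membered ring closes with O1 in it. C5-O1 drops to a single bond. C2-C3 drops to a single bond, C6-C7 drops to a single bond, and C3-C6 rises to a double bond. The step drawn here, read from left to right, is a hetero-Diels-Alder reaction of a diene with a heterodienophile.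

We optimise the saddle point and the minima on both sides at B3LYP-D3(BJ)/def2-SVP in the gas phase. At the saddle point the reacting atoms form a ring of six atoms, and the shape is exo. Every other level is a single point on those geometries. What does each of those levels do to the barrier? How high does the barrier stand at each one? And how much energy separates the two ends of the step? Unless the sentence names something else, read every energy as electronic energy at B3LYP-D3(BJ)/def2-SVP in the gas phase and every barrier as measured from the separated molecules.

We take the shifts one level at a time. In the calculation, with B3LYP-D3(BJ)/def2-SVP as the reference, B3LYP/6-31G(d)//B3LYP-D3(BJ)/def2-SVP gives a barrier, counted from the separated molecules, that is 10.1 kcal/mol higher, in electronic energy in the gas phase. Next on the board, with B3LYP-D3(BJ)/def2-SVP as the reference, M06-2X/def2-TZVP//B3LYP-D3(BJ)/def2-SVP gives a barrier, counted from the separated molecules, that is 5.5 kcal/mol higher, in electronic energy in the gas phase. The third single point brings in another name, and here with B3LYP-D3(BJ)/def2-SVP as the reference, PBE0-D3(BJ)/def2-TZVP//B3LYP-D3(BJ)/def2-SVP gives a barrier, counted from the separated molecules, that is 1.7 kcal/mol higher, in electronic energy in the gas phase. For the last of the four, with B3LYP-D3(BJ)/def2-SVP as the reference, ωB97M-V/def2-TZVP//B3LYP-D3(BJ)/def2-SVP gives a barrier, counted from the separated molecules, that is 5.8 kcal/mol higher, in electronic energy in the gas phase.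

Now we write down the barriers themselves, in that same order, with the reference at the top of the column. Our reference entry is a 21.3 kcal/mol barrier at B3LYP-D3(BJ)/def2-SVP in the gas phase, in electronic energy, above the separated molecules. Beneath it we write a 31.4 kcal/mol barrier at B3LYP/6-31G(d)//B3LYP-D3(BJ)/def2-SVP in the gas phase, in electronic energy, above the separated molecules. The next line carries a 26.8 kcal/mol barrier at M06-2X/def2-TZVP//B3LYP-D3(BJ)/def2-SVP in the gas phase, in electronic energy, above the separated molecules. Then comes a 23.0 kcal/mol barrier at PBE0-D3(BJ)/def2-TZVP//B3LYP-D3(BJ)/def2-SVP in the gas phase, in electronic energy, above the separated molecules. The column closes with a 27.1 kcal/mol barrier at ωB97M-V/def2-TZVP//B3LYP-D3(BJ)/def2-SVP in the gas phase, in electronic energy, above the separated molecules.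

That leaves the two ends of the step, the open chain and the carbonyl compound on one side and the ring on the other. We start a second column in the same order, and its top entry is a reaction energy of -25.9 kcal/mol at B3LYP-D3(BJ)/def2-SVP in the gas phase, in electronic energy, between the separate, relaxed molecules of the two sides. Under it stands a reaction energy of -16.2 kcal/mol at B3LYP/6-31G(d)//B3LYP-D3(BJ)/def2-SVP in the gas phase, in electronic energy, between the separate, relaxed molecules of the two sides. The next line carries a reaction energy of -26.3 kcal/mol at M06-2X/def2-TZVP//B3LYP-D3(BJ)/def2-SVP in the gas phase, in electronic energy, between the separate, relaxed molecules of the two sides. Then we write a reaction energy of -27.6 kcal/mol at PBE0-D3(BJ)/def2-TZVP//B3LYP-D3(BJ)/def2-SVP in the gas phase, in electronic energy, between the separate, relaxed molecules of the two sides. The second column closes with a reaction energy of -26.8 kcal/mol at ωB97M-V/def2-TZVP//B3LYP-D3(BJ)/def2-SVP in the gas phase, in electronic energy, between the separate, relaxed molecules of the two sides.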